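`CC(=O)[CH:4]=[N+:7]=[N-:2].COC[C:3]#[N:5]`

The diazo compound carries an acetyl group on C4, so C4 bears a carbonyl carbon, one hydrogen and the nitrogen N7, with the terminal nitrogen N2 beyond it. The partner is a nitrile whose carbon C3 bears a methoxymethyl group and whose nitrogen N5 stands at the end of the chain. The reaction as drawn is `CC(=O)[CH:4]=[N+:7]=[N-:2].COC[C:3]#[N:5]>>COC[C:3]1=[N:5][N:2]=[N:7][C@@H:4]1C(C)=O`. As drawn, from left to right, this step is a 1,3-dipolar cycloaddition of a diazo compound to a nitrile. Two bonds form, C4-C3 and N2-N5, so a five-membered ring closes in the product, with C3, N5, N2, N7 and C4 as its members. C4-N7 drops to a single bond. C3-N5 is drawn as a triple bond in the nitrile and as a double bond in the product. The saddle point between these structures has the reacting atoms in a ring of five atoms, and it is s-trans: the carbonyl group on C4 has its oxygen on the side of its bond to C4 away from the double bond C4-N7. Several numbers can be quoted as the barrier of this one saddle point. How high does it stand, how far does the figure move from one level of theory to another, and where does the path end? What follows is electronic energy at ωB97M-V/def2-TZVP on geometries from B3LYP-D3(BJ)/def2-SVP in the gas phase wherever nothing else is named, with each barrier counted from the separated molecules. The climb to the saddle point comes out as a barrier of 23.4 kcal/mol in electronic energy above the separated molecules at ωB97M-V/def2-TZVP//B3LYP-D3(BJ)/def2-SVP in the gas phase. The geometries now stay in place while the energy method changes. The barrier in electronic energy above the separated molecules in the gas phase, always with the saddle point and the minima on both sides as optimised at B3LYP-D3(BJ)/def2-SVP, comes to 19.1 kcal/mol at B3LYP-D3(BJ)/def2-SVP, 17.7 kcal/mol at B3LYP-D3(BJ)/6-31G(d), 23.7 kcal/mol at M06-2X/6-311+G(d,p) and 23.4 kcal/mol at ωB97M-V/def2-TZVP. Two shifts belong beside these figures, one for each of two further levels. Set against B3LYP-D3(BJ)/def2-SVP, B3LYP-D3(BJ)/6-31G(d)//B3LYP-D3(BJ)/def2-SVP lowers the barrier, counted from the separated molecules, by 1.4 kcal/mol, both in electronic energy in the gas phase. The second shift concerns the other functional. Set against B3LYP-D3(BJ)/def2-SVP, M06-2X/6-311+G(d,p)//B3LYP-D3(BJ)/def2-SVP raises the barrier, counted from the separated molecules, by 4.6 kcal/mol, both in electronic energy in the gas phase. The remaining question concerns the end of the path, the product ring. The step ends with a reaction energy in electronic energy between the minima at the two ends of the path at ωB97M-V/def2-TZVP//B3LYP-D3(BJ)/def2-SVP in the gas phase that comes to -0.5 kcal/mol. The same path shows a reaction energy in electronic energy between the minima at the two ends of the path at B3LYP-D3(BJ)/def2-SVP in the gas phase that comes to 3.7 kcal/mol.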